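Start with what the drawing gives you: `C#[C:8][C:1](=O)C/[CH:5]=[C:6](/C)O>>C#[C:8][C@:6](C)(O)[C@@H:5]1C[C:1]1=O`. On the left, C1 carries the ketone oxygen and, through C8, the alkyne, and a methylene group links C1 to C5. C5 bears one hydrogen and stands in a double bond to C6, and C6 carries a methyl group and a hydroxyl group. And on the right? C6 now holds the methyl group, the hydroxyl group and the alkyne, while C5 stands in a ring of three carbons with the methylene carbon and C1, which keeps its ketone oxygen.

Which bonds change? C1-C5 forms, C6-C8 forms, C1-C8 breaks, and C6-C5 drops to a single bond, all in the same step. At the saddle point, the reacting atoms C1, C5, C6 and C8 form a ring of four atoms.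

Where were the geometries found? The saddle point and the minima on both sides were optimised at B3LYP-D3(BJ)/def2-SVP, and every other level you meet in this case is a single point on those geometries. Two questions are open. How high is the barrier at the geometry's own level? And how far does the number differ from one level to the next?

What follows is electronic energy at B3LYP-D3(BJ)/def2-SVP in the gas phase wherever nothing else is named, with each barrier counted from the minimum at the reactant end of the path. For this step the calculation has a barrier in electronic energy above the minimum at the reactant end of the path at B3LYP-D3(BJ)/def2-SVP in the gas phase that comes to 78.2 kcal/mol. Alongside it stands a 28.2 kcal/mol reaction energy in electronic energy between the minima at the two ends of the path at B3LYP-D3(BJ)/def2-SVP in the gas phase.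

What do you get when the dispersion term is left out? You get a barrier in electronic energy above the minimum at the reactant end of the path at B3LYP/def2-SVP//B3LYP-D3(BJ)/def2-SVP in the gas phase that comes to 79.0 kcal/mol. Beside that barrier stands a 28.5 kcal/mol reaction energy in electronic energy between the minima at the two ends of the path at B3LYP/def2-SVP//B3LYP-D3(BJ)/def2-SVP in the gas phase. At B3LYP-D3(BJ)/def2-SVP, in electronic energy, the D3(BJ) dispersion term moves the barrier, counted from the minimum at the reactant end of the path, by 0.8 kcal/mol, which counts as about the same.

Two single points remain, each with its own functional and another basis set. One of them gives a barrier in electronic energy above the minimum at the reactant end of the path at M06-2X/def2-TZVP//B3LYP-D3(BJ)/def2-SVP in the gas phase that comes to 79.6 kcal/mol. With it comes a 24.1 kcal/mol reaction energy in electronic energy between the minima at the two ends of the path at M06-2X/def2-TZVP//B3LYP-D3(BJ)/def2-SVP in the gas phase. Going from B3LYP-D3(BJ)/def2-SVP to M06-2X/def2-TZVP//B3LYP-D3(BJ)/def2-SVP, in electronic energy in the gas phase, raises the barrier, counted from the minimum at the reactant end of the path, by 1.4 kcal/mol.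

The remaining single point gives a barrier in electronic energy above the minimum at the reactant end of the path at ωB97M-V/def2-TZVP//B3LYP-D3(BJ)/def2-SVP in the gas phase that comes to 80.5 kcal/mol. With it comes a 24.5 kcal/mol reaction energy in electronic energy between the minima at the two ends of the path at ωB97M-V/def2-TZVP//B3LYP-D3(BJ)/def2-SVP in the gas phase. Going from B3LYP-D3(BJ)/def2-SVP to ωB97M-V/def2-TZVP//B3LYP-D3(BJ)/def2-SVP, in electronic energy in the gas phase, raises the barrier, counted from the minimum at the reactant end of the path, by 2.3 kcal/mol.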